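Notes to self, on one saddle point and the several numbers quoted as its barrier. Reading the labels in `O=[C:2]=[C:5](F)F.C[C:7]#[C:3]C#N>>C[C:7]1=[C:3](C#N)[C:5](F)(F)[C:2]1=O`: C2 carries the oxygen, C5 carries both fluorines, and these two carbons are doubly bonded to each other. On the other partner C7 carries the methyl group, C3 carries the cyano group, and the two share a triple bond. C5-C3 forms and C2-C7 forms. C5-C2 drops to a single bond. C7-C3 drops to a double bond. The drawn product has a four-membered ring, with a carbonyl group on one ring carbon, the two fluorines on the next, and the methyl and cyano groups on the two carbons of the ring double bond.

The step drawn here, read from left to right, is a [2+2] cycloaddition of a ketene with an alkyne to a cyclobutenone.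

Open questions: how high is the barrier, and above what? If the zero moves from the separated molecules to the complex they form, how far does the number move? What do other levels give for the same saddle point? And what does a continuum solvent do to it?

Convention for the energies: the level is ωB97M-V/def2-TZVP//B3LYP-D3(BJ)/def2-SVP in the gas phase, the energies are given in electronic energy and a barrier is counted from the separated molecules, unless something else is named. The step has to clear a 13.0 kcal/mol barrier at ωB97M-V/def2-TZVP//B3LYP-D3(BJ)/def2-SVP in the gas phase, in electronic energy, above the separated molecules.

That is one zero. The two partners also form a complex at the reactant end of the path, a minimum of its own, and it gives a second starting point. From there the step has to clear a 15.5 kcal/mol barrier at ωB97M-V/def2-TZVP//B3LYP-D3(BJ)/def2-SVP in the gas phase, in electronic energy, above the complex of the two partners. How far apart do the two zeros lie at the level of the geometry? Counted from the complex of the two partners the barrier in electronic energy at B3LYP-D3(BJ)/def2-SVP in the gas phase is 4.3 kcal/mol higher than counted from the separated molecules. Keep basis-set superposition in mind: with a double-zeta basis, partners that sit close use each other's basis functions, so the complex and the saddle point both come out a few kcal/mol too low relative to the separated molecules.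

Now the level: what does each method give for this one saddle point? Keeping the structures of the saddle point and of the minima on both sides as B3LYP-D3(BJ)/def2-SVP gave them, the barrier in electronic energy above the separated molecules in the gas phase is 6.8 kcal/mol at B3LYP-D3(BJ)/def2-SVP, 11.7 kcal/mol at ωB97X-D/def2-SVP, 13.9 kcal/mol at ωB97X-D/def2-TZVP and 13.0 kcal/mol at ωB97M-V/def2-TZVP. The shifts against the geometry's own level come next. Going from B3LYP-D3(BJ)/def2-SVP to ωB97X-D/def2-SVP//B3LYP-D3(BJ)/def2-SVP, in electronic energy in the gas phase, raises the barrier, counted from the separated molecules, by 4.9 kcal/mol. Then, for the other basis set, going from B3LYP-D3(BJ)/def2-SVP to ωB97X-D/def2-TZVP//B3LYP-D3(BJ)/def2-SVP, in electronic energy in the gas phase, raises the barrier, counted from the separated molecules, by 7.1 kcal/mol.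

Last, the continuum models, two for each of two solvents. For one solvent, the barrier, counted from the separated molecules, moves by 0.5 kcal/mol on the way from the gas phase into a conductor-like polarizable continuum model of acetonitrile, at B3LYP-D3(BJ)/def2-SVP, in electronic energy: the two values count as about the same, and the barrier, counted from the separated molecules, moves by 0.1 kcal/mol on the way from the gas phase into the SMD (solvation model based on density) continuum model of acetonitrile, at B3LYP-D3(BJ)/def2-SVP, in electronic energy: the two values count as about the same. For the other solvent, the barrier, counted from the separated molecules, moves by 0.3 kcal/mol on the way from the gas phase into a conductor-like polarizable continuum model of toluene, at B3LYP-D3(BJ)/def2-SVP, in electronic energy: the two values count as about the same, and the barrier, counted from the separated molecules, moves by 0.3 kcal/mol on the way from the gas phase into the SMD (solvation model based on density) continuum model of toluene, at B3LYP-D3(BJ)/def2-SVP, in electronic energy: the two values count as about the same.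

Where does the step lead? The step ends with a -63.3 kcal/mol reaction energy at B3LYP-D3(BJ)/def2-SVP in the gas phase, in electronic energy, between the minima at the two ends of the path. It also carries a -66.9 kcal/mol reaction energy at ωB97M-V/def2-TZVP//B3LYP-D3(BJ)/def2-SVP in the gas phase, in electronic energy, between the minima at the two ends of the path.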